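Two bonds have to change in `COc1ccccc1[S@@:3](=O)[O:7][CH2:6][CH:5]=[CH2:4]>>COc1ccccc1[S@:3](=O)([CH2:4][CH:5]=[CH2:6])=[O:7]`: C4-S3 has to be made and C6-O7 has to be broken. The step drawn here, read from left to right, is a [2,3] rearrangement of an allyl sulfinate to an allyl sulfone. In the reactant `[CH2:4]=[CH:5][CH2:6][O:7][S@:3](=O)c1ccccc1OC`, S3 carries an aryl ring, a doubly bonded oxygen and the singly bonded O7, and it is drawn with a defined configuration. The aryl ring bears a methoxy group ortho to S3. O7 links S3 to the allyl chain, in which C6 is a methylene bonded to O7, C5 is a methine, and C4 is a terminal methylene joined to C5 by a double bond. C4-C5 drops to a single bond, C5-C6 rises to a double bond, and O7-S3 rises to a double bond. At the saddle point the reacting atoms S3, O7, C6, C5 and C4 form a ring of five atoms. In the product `[CH2:6]=[CH:5][CH2:4][S:3](=O)(=[O:7])c1ccccc1OC`, S3 bears two doubly bonded oxygens and the allyl chain through C4, and C6 is now the terminal methylene. Electronic energies in the gas phase, barriers from the reactant at its lowest located minimum; both levels on geometries from B3LYP-D3(BJ)/def2-SVP. From B3LYP/def2-SVP to B3LYP-D3(BJ)/def2-SVP this step's barrier goes from 36.6 kcal/mol to 34.9 kcal/mol: by -1.7 kcal/mol. Of its class 38 steps are computed alike: for them that move has a median of -1.1 kcal/mol, and eight of ten lie between -2.2 kcal/mol and -0.3 kcal/mol: this step lies inside that span. Take the barrier at B3LYP/def2-SVP of a next step computed alike and add the median of its class; the barrier at B3LYP-D3(BJ)/def2-SVP should lie within 1.1 kcal/mol of that: eight of ten or more of the counted steps lay inside. Taken as it is, this step's barrier at B3LYP/def2-SVP misses the one at B3LYP-D3(BJ)/def2-SVP by 1.7 kcal/mol; the sum with the median, 35.5 kcal/mol, is 0.6 kcal/mol off, within the allowance. This step is not among the 38 steps counted.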